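On seeing `[H]/N=C(\C)[CH:7](C)[NH2:1]` beside `N#CN`, the forecaster thought of two hydrogens handed over in a ring. It reasoned that C7 and N1 would each give up one hydrogen to the cyano group of the other molecule.

What do the drawn structures themselves require? In the labelled reaction `[H]/N=C(\C)[CH:7](C)[NH2:1].N[C:5]#[N:9]>>[H]/N=C(C)/[C:7](C)=[N:1]\[H].N/[CH:5]=[N:9]/[H]`, C7-H7 breaks and N1-H1 breaks on the amine. On the other reactant C5-H7 forms and N9-H1 forms. The products are `[H]/[N:1]=[C:7](C)\C(C)=N\[H]` and `[H]/[N:9]=[CH:5]/N`. The six reacting atoms C7, H7, C5, N9, H1 and N1 make up the ring of the transition state.

How high did the forecaster think the barrier would be? The forecaster reasoned that the imine group next to C7 should ease the loss of H7 somewhat. It thought that N1 would give up H1 readily. The forecaster argued that the amino group on C5 should make the delivery of H7 to that carbon a little harder. It reasoned further that two hydrogens moving in a cyclic arrangement with poor alignment to the linear cyano group should be costly.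

What look of the transition state was expected? The forecaster pictured both hydrogens roughly in the middle between the atoms they leave and the atoms they join. It expected the new bond to carbon to be somewhat longer than the new bond to nitrogen, and it expected a central transition state.

The RGD1 data set reports no path followed from this saddle point at a DFT level; it assigned the saddle point to this reaction with a trained classifier. The saddle point and the energies are the set's: electronic energies at B3LYP-D3/TZVP in the gas phase, each side as the set optimised it, each molecule on its own. Ours, at B3LYP-D3(BJ)/def2-SVP on the set's geometries, are the bond orders (Wiberg, IAO basis) and the IAO charges.

Where does H7 stand between its two carbons? The optimised saddle point has C5-H7 measuring 1.26 Å at the transition state and C7-H7 measuring 1.56 Å. For the forming bond of this pair, the forecast of 1.38 Å for C5-H7 was 0.12 Å too long, which counts as a hit.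

Where does H1 stand between its two nitrogens? Here the geometry shows N9-H1 measuring 1.65 Å and N1-H1 measuring 1.08 Å. On the new bond to N9: the forecast of 1.30 Å for N9-H1 was 0.35 Å too short. The forecast that the new bond to carbon would be longer than the new bond to nitrogen does not hold.

How far has each hydrogen's pair of bonds changed? For H7, C7-H7 has made 67% of its change in bond order, and C5-H7 has made 63% of its change in bond order. For H1, N1-H1 has made 23% of its change in bond order, and N9-H1 has made 21% of its change in bond order. Between the two forming bonds, the bond order of C5-H7 at the transition state, 0.58, is larger than that of N9-H1, 0.19. Between the two breaking bonds, the bond order of N1-H1 at the transition state, 0.71, is larger than that of C7-H7, 0.30.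

What of the two bonds between heavy atoms in the ring? The analysis assigns a C7-N1 bond order of 1.31 at the transition state and a C5-N9 bond order of 2.17.

Where does that place the saddle point as a whole? On average the four forming and breaking bonds stand at 44% of their change in bond order. The blind forecast that the transition state would be central holds: this is a central transition state.

How do the two sides compare in energy? The calculation finds a reaction energy that comes to 0.1 kcal/mol. The way back has a 30.6 kcal/mol reverse barrier above the separate products.

How high is the climb in the forward direction? The saddle point stands as a 30.7 kcal/mol barrier above the separate reactants. Against that number, the blind forecast of 39.0 kcal/mol for the barrier was 8.3 kcal/mol too high. A second calculation, at the more reliable ωB97M-V/def2-TZVP//B3LYP-D3(BJ)/def2-SVP and with each molecule at its lowest located minimum, gives this step a forward barrier of 38.6 kcal/mol.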